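The forecaster could see the structures and the bonds that change, and no number from any calculation. The reaction as drawn is `c1(COc2cccn3c2[n:1]cc(c3=O)-c2ccccc2)ccccc1.c1(F)ccc([CH2:5][Br:6])cc1>>Fc1ccc([CH2:5][n+:1]2c3c(OCc4ccccc4)cccn3c(c(-c3ccccc3)c2)=O)cc1.[Br-:6]`. The step is a substitution of halide by a pyridine-type nitrogen.

In the reactants N1 is a neutral ring nitrogen, and C5 is a methylene carbon bonded to Br6 and to the fluorinated ring. In the products N1 carries a formal positive charge and a bond to C5, and Br6 stands apart as bromide. N1-C5 forms and C5-Br6 breaks. What has to be known, then? Two things: what the step costs, and how long each of these two bonds is at the saddle point.

The forecaster reasoned that two neutral molecules forming a cation and an anion would get help only from the attraction inside the developing ion pair. It judged the ring nitrogen to be about as nucleophilic as a pyridine. It thought the developing positive charge could spread onto the bridgehead nitrogen. It reasoned that the benzylic carbon should be a good centre for substitution. The forecaster argued that bringing two molecules together should add a free-energy cost on top of the electronic barrier. The forecaster expected ionic character at the saddle point to stretch C5-Br6 beyond its normal length. It expected N1-C5 to be fairly advanced and longer than its final value. It thought the benzylic carbon would add to that length.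

What does the calculation say? The origin of both energies and geometries is a neural network potential named OrbMol v2. Barriers count from the isolated molecules, in gas-phase free energy (1 atm, 298 K, low modes treated after Grimme), except where stated.

How high is the step? The calculation arrives at a barrier of 36.2 kcal/mol. The blind forecast of 31.0 kcal/mol for the barrier proved 5.2 kcal/mol too low. The path began from one initial conformer.

How close do N1 and C5 come at the transition state? Set side by side, the computed structures have an N1-C5 length of 1.48 Å at the path's end and an N1-C5 distance of 1.93 Å in the transition state. The guess of 2.05 Å for N1-C5 ended up 0.12 Å too long.

A distance alone leaves open how much bond is present. Bond orders (Wiberg) and charges stem from GFN2-xTB. The computed structure shows an N1-C5 bond order of 0.41 at the saddle point.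

And on the bromine side of C5? There the saddle point shows a C5-Br6 bond order of 0.38, with an angle N1-C5-Br6 of 161° in the transition structure.

What remains is the length of the breaking bond. The two values to compare are a C5-Br6 distance of 1.97 Å at the path's start and a C5-Br6 distance of 2.68 Å at the saddle. The guess of 2.50 Å for C5-Br6 lay 0.18 Å too short. The potential aims to copy ωB97M-V/def2-TZVPD.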